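What sits on the atoms that react? The step as drawn is `CC[C@:3]12C(C)=[CH:10][C@H:4]([N:9]=[N:5]1)[N:1]=[N:2]2>>CC[c:3]1c(C)[cH:10][cH:4][n:9][n:5]1.[N:1]#[N:2]`. Three two-atom bridges join C3 and C4: N1 with N2, N5 with N9, and the methyl-bearing carbon with C10. C3 bears an ethyl group, and its carbon neighbour bears the methyl group. C4 bears a hydrogen, and so does its carbon neighbour C10.

What has to change? C3-N2 and N1-C4 break, and N1 and N2 leave as `N#N`. The other product, `CCc1nnccc1C`, has a six-membered ring with an ethyl group and a methyl group on neighbouring carbons.

As drawn, from left to right, this step is a retro-Diels-Alder loss of dinitrogen from the bicyclic adduct of an azine and an alkyne.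

What could be predicted before any number exists? The forecaster reasoned that the electrons of the two breaking bonds would flow into the new triple bond and into the emerging ring. The forecaster judged that release of the cage, the new ring and the dinitrogen molecule would all act in the same direction. It expected these gains to lower the barrier and to carry the reaction energy downhill.

A sceptic wants that tested, and a height means nothing until its terms are fixed. What follows is electronic energy at ωB97M-V/def2-TZVP on geometries from B3LYP-D3(BJ)/def2-SVP in the gas phase, with each barrier counted from the reactant at its lowest located minimum, wherever nothing else is named. How high, then, is the saddle point? The calculation gives the step a 1.9 kcal/mol barrier in electronic energy above the reactant at its lowest located minimum at ωB97M-V/def2-TZVP//B3LYP-D3(BJ)/def2-SVP in the gas phase. The blind forecast of 17.0 kcal/mol for the barrier in electronic energy above the reactant at its lowest located minimum at ωB97M-V/def2-TZVP//B3LYP-D3(BJ)/def2-SVP in the gas phase turned out 15.1 kcal/mol too high.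

Can one number be trusted alone? The obvious test is to keep the structures and change the method of getting the energy. Side by side, the barrier in electronic energy above the reactant at its lowest located minimum in the gas phase, always with the saddle point and the minima on both sides as optimised at B3LYP-D3(BJ)/def2-SVP, comes to 1.1 kcal/mol at B3LYP-D3(BJ)/def2-SVP, 2.3 kcal/mol at PBE0-D3(BJ)/def2-SVP, 2.4 kcal/mol at ωB97X-D/def2-SVP, 2.1 kcal/mol at ωB97X-D/def2-TZVP and 1.9 kcal/mol at ωB97M-V/def2-TZVP. Each of these needs a comparison with its reference. With B3LYP-D3(BJ)/def2-SVP as the reference, PBE0-D3(BJ)/def2-SVP//B3LYP-D3(BJ)/def2-SVP gives a barrier, counted from the reactant at its lowest located minimum, that is 1.2 kcal/mol higher, in electronic energy in the gas phase. Next, with B3LYP-D3(BJ)/def2-SVP as the reference, ωB97X-D/def2-SVP//B3LYP-D3(BJ)/def2-SVP gives a barrier, counted from the reactant at its lowest located minimum, that is 1.3 kcal/mol higher, in electronic energy in the gas phase. The third comparison stands beside these two: with B3LYP-D3(BJ)/def2-SVP as the reference, ωB97X-D/def2-TZVP//B3LYP-D3(BJ)/def2-SVP moves the barrier, counted from the reactant at its lowest located minimum, by no more than 1.0 kcal/mol, in electronic energy in the gas phase: the two values count as about the same.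

What of a surrounding medium? Going from the gas phase to a conductor-like polarizable continuum model of acetonitrile at B3LYP-D3(BJ)/def2-SVP, in electronic energy, moves the barrier, counted from the reactant at its lowest located minimum, by 0.1 kcal/mol: the two values count as about the same, and going from the gas phase to the SMD (solvation model based on density) continuum model of acetonitrile at B3LYP-D3(BJ)/def2-SVP, in electronic energy, moves the barrier, counted from the reactant at its lowest located minimum, by 0.3 kcal/mol: the two values count as about the same. The other solvent supplies the second pair of answers: going from the gas phase to a conductor-like polarizable continuum model of toluene at B3LYP-D3(BJ)/def2-SVP, in electronic energy, moves the barrier, counted from the reactant at its lowest located minimum, by 0.1 kcal/mol: the two values count as about the same, and going from the gas phase to the SMD (solvation model based on density) continuum model of toluene at B3LYP-D3(BJ)/def2-SVP, in electronic energy, moves the barrier, counted from the reactant at its lowest located minimum, by 0.1 kcal/mol: the two values count as about the same.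

One question remains: where does the step lead? The path shows a -62.3 kcal/mol reaction energy in electronic energy between the minima at the two ends of the path at B3LYP-D3(BJ)/def2-SVP in the gas phase. The path also has a -63.4 kcal/mol reaction energy in electronic energy between the minima at the two ends of the path at ωB97M-V/def2-TZVP//B3LYP-D3(BJ)/def2-SVP in the gas phase. The step has a -61.2 kcal/mol reaction energy in electronic energy between the separate, relaxed molecules of the two sides at ωB97M-V/def2-TZVP//B3LYP-D3(BJ)/def2-SVP in the gas phase. The blind forecast of -68.0 kcal/mol for the reaction energy in electronic energy between the separate, relaxed molecules of the two sides at ωB97M-V/def2-TZVP//B3LYP-D3(BJ)/def2-SVP in the gas phase turned out 6.8 kcal/mol too low.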